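Which bonds change in `C=[C:6](/[N:9]=[CH:3]\C)[C:8](N)=O>>C=[C-:6]/[N+:9]([C:8](N)=O)=[CH:3]\C`, and how high is the barrier of this step?

The bond to be made is C8-N9, and the bond to be broken is C8-C6. Sorted by what happens to the bonds, this step stands with steps that start from one molecule, from two public data sets, recomputed alike, in which likewise a carbon-nitrogen bond forms and a carbon-carbon bond breaks. Membership goes by the changing bonds and by which of them share an atom, not by what else the molecule bears; the largest member has 10 non-hydrogen atoms.

Start with the reactant, a neutral open-chain molecule. Its main chain runs from a terminal methylene carbon through C6 and N9 to C3 and on to a methyl carbon. C6 carries the methylene group through a double bond and has single bonds to N9 and C8. C8 is the carbon of a primary amide group and bears a carbonyl oxygen and an amino group. N9 has two neighbours in the reactant, C6 and C3, and its bond to C3 is drawn double. C3 bears one hydrogen and the methyl group. C8 and N9 are both attached to C6, so the amide group passes across a single bond, from C6 to its neighbour N9.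

In the product, the amide group is a branch on N9, held by the new C8-N9 bond. N9 now bears three groups and a formal positive charge. C6 now has two neighbours, the methylene carbon and N9, and bears a formal negative charge.

The geometries come from B3LYP-D3(BJ)/def2-SVP; the barriers, electronic energies in the gas phase, count from the minimum at the reactant end of the path. +1.5 kcal/mol: by so much this step's barrier moves from M06-2X/def2-TZVP, 78.6 kcal/mol, to ωB97M-V/def2-TZVP, 80.1 kcal/mol. Its class, 297 steps computed alike, has a median of -0.6 kcal/mol for that change, with eight of ten from -1.4 kcal/mol to +2.3 kcal/mol: this step lies inside that span. Here the allowance outweighs the class's median move, -0.6 kcal/mol; the barrier at ωB97M-V/def2-TZVP of a next step computed alike is estimated by its barrier at M06-2X/def2-TZVP with the class's median added, give or take 2.9 kcal/mol: the sum lay that near in eight of ten or more of the steps counted. This step's own barriers, 78.6 kcal/mol at M06-2X/def2-TZVP and 80.1 kcal/mol at ωB97M-V/def2-TZVP, differ by 1.5 kcal/mol; adding the median gives 78.0 kcal/mol and leaves 2.1 kcal/mol: within the allowance; for this one step adding the median widens the miss. This step is itself among the 297 steps counted.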